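`N#C[C:8]([CH:3]=[CH2:2])=[CH2:6].C=C[CH:9]=[O:1]`

Let us start with the bonds. C6-C9 forms and C2-O1 forms. Within the diene `[CH2:2]=[CH:3][C:8](=[CH2:6])C#N`, C6-C8 drops to a single bond, C3-C2 drops to a single bond, and C8-C3 rises to a double bond. In the aldehyde `C=C[CH:9]=[O:1]`, C9-O1 drops to a single bond. The cyano group stands on C8, and the vinyl group of the aldehyde stays on C9 as a spectator. The product `C=C[C@H]1CC(C#N)=CCO1` holds a six-membered ring with one oxygen in it. At the saddle point the reacting atoms form a ring of six atoms, and its shape is exo.

How high is the barrier of this step? And which number do we mean when we say that word? We need a convention on the board: the level is ωB97M-V/def2-TZVP//B3LYP-D3(BJ)/def2-SVP in the gas phase and the energies are given in electronic energy, unless something else is named; a barrier is counted from the separated molecules.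

With that agreed, we write down a 28.7 kcal/mol barrier in electronic energy above the separated molecules at ωB97M-V/def2-TZVP//B3LYP-D3(BJ)/def2-SVP in the gas phase.

Now we walk through the kinds of energy, one at a time. For the vibrations at rest, going from electronic energy to electronic energy with zero-point energy at B3LYP-D3(BJ)/def2-SVP in the gas phase raises the barrier, counted from the separated molecules, by 1.7 kcal/mol. The enthalpy of activation is the difference in heat content between the transition state and the starting point, thermal terms included. For that quantity the saddle point shows a 29.6 kcal/mol barrier in enthalpy above the separated molecules at ωB97M-V/def2-TZVP//B3LYP-D3(BJ)/def2-SVP in the gas phase.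

What does the free energy do to the count? Here going from electronic energy to free energy (harmonic, 1 atm) at B3LYP-D3(BJ)/def2-SVP in the gas phase raises the barrier, counted from the separated molecules, by 14.3 kcal/mol. On our own scale this appears as a 43.1 kcal/mol barrier in free energy (harmonic, 1 atm) above the separated molecules at ωB97M-V/def2-TZVP//B3LYP-D3(BJ)/def2-SVP in the gas phase. How are the softest vibrations handled? With the other treatment we obtain a 43.6 kcal/mol barrier in free energy (low modes after Grimme, 1 atm) above the separated molecules at ωB97M-V/def2-TZVP//B3LYP-D3(BJ)/def2-SVP in the gas phase. Which standard state do we take? Keeping that treatment and changing the standard state, we note a 41.7 kcal/mol barrier in free energy (low modes after Grimme, 1 M) above the separated molecules at ωB97M-V/def2-TZVP//B3LYP-D3(BJ)/def2-SVP in the gas phase.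

The remaining question is the starting point of the count. The two partners can meet in a complex, and that complex is a zero of its own. Counted from there, the same saddle point has a 31.2 kcal/mol barrier in electronic energy above the complex of the two partners at ωB97M-V/def2-TZVP//B3LYP-D3(BJ)/def2-SVP in the gas phase. In free energy the computed value is a 34.2 kcal/mol barrier in free energy (low modes after Grimme, 1 atm) above the complex of the two partners at ωB97M-V/def2-TZVP//B3LYP-D3(BJ)/def2-SVP in the gas phase. How far apart do the two zeros lie at the level of the geometry? As the optimised structures have it, counted from the complex of the two partners the barrier in electronic energy at B3LYP-D3(BJ)/def2-SVP in the gas phase is 3.7 kcal/mol higher than counted from the separated molecules. One caution: in a basis of this size each partner borrows the other's basis functions once the two are close, which lowers the complex and the transition state by a few kcal/mol against the separated molecules (basis-set superposition).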